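All four paths start from the same two molecules, the nitrodiene `O=[N+]([O-])/[CH:2]=[CH:9]/[CH:1]=[CH2:8]` and the aldehyde `c1cc(C[CH:5]=[O:4])ccn1`. In the nitrodiene a chain of four carbons runs C2, C9, C1, C8, with the nitro group on C2 and a methylene end at C8. In the aldehyde the carbonyl group is C5 and O4, and C5 is joined through one methylene carbon to a pyridine ring. Each path joins the two ends of the chain to the carbonyl group in one step. Two bonds form, one to C5 and one to O4, and the product holds a ring of six atoms, five carbons and O4. C5-O4 drops to a single bond, C2-C9 and C1-C8 drop to single bonds, and C9-C1 rises to a double bond. In every path the reacting atoms form a ring of six atoms at the transition state.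

The fork lies in which end of the chain meets which end of the carbonyl group. In the ortho pair, C2-C5 and C8-O4 form, as in the endo ortho reaction `O=[N+]([O-])/[CH:2]=[CH:9]/[CH:1]=[CH2:8].c1cc(C[CH:5]=[O:4])ccn1>>O=[N+]([O-])[C@H:2]1[CH:9]=[CH:1][CH2:8][O:4][C@H:5]1Cc1ccncc1`. The nitro group then stands on C2, next to C5 with its pyridylmethyl side chain. The exo ortho path leads to `O=[N+]([O-])[C@@H:2]1[CH:9]=[CH:1][CH2:8][O:4][C@H:5]1Cc1ccncc1`, which differs from the endo ortho product at C2. In the meta pair, C8-C5 and C2-O4 form, as in the endo meta reaction `O=[N+]([O-])/[CH:2]=[CH:9]/[CH:1]=[CH2:8].c1cc(C[CH:5]=[O:4])ccn1>>O=[N+]([O-])[C@@H:2]1[CH:9]=[CH:1][CH2:8][C@H:5](Cc2ccncc2)[O:4]1`. Here C2 carries the nitro group and is bonded to the ring oxygen O4. The exo meta path leads to `O=[N+]([O-])[C@H:2]1[CH:9]=[CH:1][CH2:8][C@H:5](Cc2ccncc2)[O:4]1`, which again differs from its endo partner at C2.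

That leaves several things open. How far have the new bonds come at each transition state? What charges face each other across them? What barrier does each path have, and how do the four compare?

Take the progress of the bonds. By bond order is meant the Wiberg bond order in the IAO basis, by charge the IAO charge, at B3LYP-D3(BJ)/def2-SVP. For the ortho pair, on average the two forming bonds stand at 43% of their change in bond order at the transition state of the endo ortho path, and on average the two forming bonds stand at 42% of their change in bond order at the transition state of the exo ortho path. For the meta pair, on average the two forming bonds stand at 42% of their change in bond order at the transition state of the endo meta path, and on average the two forming bonds stand at 42% of their change in bond order at the transition state of the exo meta path.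

Which charges face each other? Across C2-C5 the calculation places -0.13 e on C2 at the transition state of the endo ortho path and 0.18 e on C5. Across C8-O4 stand -0.09 e on C8 and -0.42 e on O4. The atoms of C8-C5 carry -0.27 e on C8 at the transition state of the endo meta path and 0.17 e on C5. The atoms of C2-O4 carry 0.03 e on C2 and -0.45 e on O4.

What energy does it take to reach these four structures? Unless something else is named, an energy here is an electronic energy at ωB97M-V/def2-TZVP on geometries from B3LYP-D3(BJ)/def2-SVP in the gas phase and a barrier is counted from the separated molecules. In rising order of the barrier in electronic energy above the separated molecules at ωB97M-V/def2-TZVP//B3LYP-D3(BJ)/def2-SVP in the gas phase: the endo ortho path, 20.4 kcal/mol, and the exo ortho path, 20.7 kcal/mol, about the same; the endo meta path, 25.4 kcal/mol, and the exo meta path, 26.1 kcal/mol, about the same.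

How do the two ortho paths stand to each other? The barrier in electronic energy above the separated molecules at ωB97M-V/def2-TZVP//B3LYP-D3(BJ)/def2-SVP in the gas phase of the exo ortho path and that of the endo ortho path lie 0.3 kcal/mol apart, which counts as about the same. The endo ortho path and the exo ortho path lie too close to name a winner.

And the meta paths, set against the endo ortho path? The barrier in electronic energy above the separated molecules at ωB97M-V/def2-TZVP//B3LYP-D3(BJ)/def2-SVP in the gas phase of the endo meta path lies 5.0 kcal/mol above that of the endo ortho path. The barrier in electronic energy above the separated molecules at ωB97M-V/def2-TZVP//B3LYP-D3(BJ)/def2-SVP in the gas phase of the exo meta path lies 5.7 kcal/mol above that of the endo ortho path.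

What sets the four transition states apart? One question is how evenly the two new bonds share the progress. In rising order of the synchronicity at the transition state: the endo meta path, 0.77; the exo meta path, 0.83; the endo ortho path, 0.98, and the exo ortho path, 0.98, about the same. Bond by bond, C8-O4 and C2-C5 are about equally far along at the transition state of the exo ortho path. At the transition state of the endo meta path, C8-C5 is further along than C2-O4.

And where along each path does the saddle point stand? The transition state is central in all four paths.

Now the products. The ortho ring comes with a reaction energy on the endo ortho path of -27.9 kcal/mol in electronic energy between the separate, relaxed molecules of the two sides at ωB97M-V/def2-TZVP//B3LYP-D3(BJ)/def2-SVP in the gas phase. Its exo partner comes with a reaction energy on the exo ortho path of -29.4 kcal/mol in electronic energy between the separate, relaxed molecules of the two sides at ωB97M-V/def2-TZVP//B3LYP-D3(BJ)/def2-SVP in the gas phase. The meta ring comes with a reaction energy on the endo meta path of -30.4 kcal/mol in electronic energy between the separate, relaxed molecules of the two sides at ωB97M-V/def2-TZVP//B3LYP-D3(BJ)/def2-SVP in the gas phase. Its exo partner comes with a reaction energy on the exo meta path of -33.2 kcal/mol in electronic energy between the separate, relaxed molecules of the two sides at ωB97M-V/def2-TZVP//B3LYP-D3(BJ)/def2-SVP in the gas phase.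

Does the reaction energy go along with the barrier here?

Among the four paths, in every pair that differs in both, the lower barrier in electronic energy above the separated molecules at ωB97M-V/def2-TZVP//B3LYP-D3(BJ)/def2-SVP in the gas phase goes with the higher reaction energy between the separate, relaxed molecules of the two sides; in one further pair the barrier differs though the reaction energy does not.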